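On seeing the structures, the forecaster thought of a ring closure that involves four electrons. We have `C[C:4](C)=[N:3]/[C:6](C)=[CH:8]/N` on the left of the board and `C[C:4]1(C)[N:3]=[C:6](C)[CH:8]1N` on the right. Let us read what is drawn. C4 carries two methyl groups and is doubly bonded to N3. N3 is joined to C6, which carries a methyl group, and C6 is doubly bonded to C8, which carries the amino group. In the product C4-C8 forms, so a ring of four atoms closes. C4-N3 drops to a single bond, C6-N3 rises to a double bond, and C6-C8 drops to a single bond.

Now the forecaster's argument. The forecaster reasoned that the small ring with a double bond inside it would be costly. It reasoned that the closure should therefore cost energy, and that the transition state should look like the ring, with the new bond already rather short. The forecaster argued that the amino group should push electron density toward C8 (a mistake, since in an enamine it enriches the far carbon, here C6), while C4 should be the electrophilic end. It thought that this supposed polar help should take something off the barrier and should tighten the new bond somewhat. The forecaster judged that the two methyl groups on C4 would hinder and help in roughly equal measure. Weighing the cost of the ring against the supposed polar help, it expected a fairly high barrier.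

We turn to the calculation, geometry before energy. At the saddle point the calculation gives a C4-C8 distance of 2.16 Å at the transition state, and at the end of the closure it gives a C4-C8 distance of 1.59 Å at the product end of the path. A word on terms: by bond order is meant the Wiberg bond order in the IAO basis, by charge the IAO charge, at B3LYP-D3(BJ)/def2-SVP. For the new bond the calculation gives a bond order of 0.46 for C4-C8 at the transition state, and around the ring we find a bond order of 1.28 for C4-N3, a bond order of 1.56 for C6-N3 and a bond order of 1.24 for C6-C8. On the course of the path, along the path the bonds change in one stage. How polar are the two ends? The calculation puts 0.17 e on C4 at the reactant end of the path and -0.08 e on C8. At the saddle point it puts 0.13 e on C4 at the transition state and -0.10 e on C8.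

Now we need energies, and a convention for them: the level is M06-2X/def2-TZVP//B3LYP-D3(BJ)/def2-SVP in the gas phase and the energies are given in electronic energy, unless something else is named; a barrier is counted from the minimum at the reactant end of the path. For the climb the calculation gives a 34.6 kcal/mol barrier in electronic energy above the minimum at the reactant end of the path at M06-2X/def2-TZVP//B3LYP-D3(BJ)/def2-SVP in the gas phase. How does the choice of functional show up here? The same saddle point gives a barrier in electronic energy above the minimum at the reactant end of the path in the gas phase of 33.4 kcal/mol at B3LYP-D3(BJ)/def2-SVP, 32.7 kcal/mol at ωB97M-V/def2-TZVP and 34.6 kcal/mol at M06-2X/def2-TZVP. For the closure as a whole the calculation gives a reaction energy of 4.0 kcal/mol in electronic energy between the minima at the two ends of the path at M06-2X/def2-TZVP//B3LYP-D3(BJ)/def2-SVP in the gas phase.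

We go through the guesses one at a time. On the climb: the blind forecast of 34.0 kcal/mol for the barrier in electronic energy above the minimum at the reactant end of the path at M06-2X/def2-TZVP//B3LYP-D3(BJ)/def2-SVP in the gas phase came out 0.6 kcal/mol too low, which counts as a hit. On the new bond: the blind forecast of 2.08 Å for C4-C8 at the transition state came out 0.08 Å too short, which counts as a hit. On where the saddle point sits along the path: the blind forecast that the transition state would be late does not hold: the transition state is central.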